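`CC(C)[C@@H:2]([CH:5]=[CH2:8])[N+:3](C)(C)[O-:6]>>CC(C)/[CH:2]=[CH:5]\[CH2:8][O:6][N:3](C)C`

`C[N+:3](C)([C@@H:2](c1ccncc1)[CH:5]=[CH2:8])[O-:6]>>C[N:3](C)[O:6][CH2:8]/[CH:5]=[CH:2]\c1ccncc1`

As drawn, from left to right, either reaction is a [2,3]-Meisenheimer rearrangement of an allylic amine oxide.

What stays the same in the isopropyl member and the 4-pyridyl member: C2 is a stereocentre with one hydrogen, bonded to N3 of the amine oxide and to C5, and C5 is double-bonded to the terminal methylene carbon C8. N3 carries two methyl groups and O6, with a formal plus charge on N3 and a formal minus charge on O6. Read as a chain, the reacting atoms run O6, N3, C2, C5, C8. In both reactions C8-O6 forms and C2-N3 breaks. C5-C2 rises to a double bond, and C8-C5 drops to a single bond. The link between N3 and O6 stays in place.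

The changed group stands directly on C2, a reacting atom that loses its bond to N3. In the isopropyl member it is an isopropyl group, attached through its central carbon. In the 4-pyridyl member it is a pyridine ring, attached through the carbon opposite the ring nitrogen.

Each product is a neutral hydroxylamine derivative: the dimethylamino nitrogen N3 is bonded to O6, O6 to the methylene C8, and the new double bond is drawn cis, with C8 and the changed group on the same side.

Electronic energy and the gas phase apply to every barrier here; two barriers that lie 1.0 kcal/mol or less apart count as too close to call; the two barriers have the same kind of zero: the reactant at its lowest located minimum; the geometries come from B3LYP-D3(BJ)/def2-SVP for both levels.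

At B3LYP-D3(BJ)/def2-SVP the calculation gives 15.0 kcal/mol for the isopropyl member and 10.5 kcal/mol for the 4-pyridyl member: the 4-pyridyl member has the lower barrier, by 4.5 kcal/mol.

For the isopropyl member the barrier at ωB97M-V/def2-TZVP is 25.3 kcal/mol, for the 4-pyridyl member it is 21.9 kcal/mol: the two lie 3.4 kcal/mol apart, and the 4-pyridyl member has the lower barrier.

Between B3LYP-D3(BJ)/def2-SVP and ωB97M-V/def2-TZVP the two barriers move by +10.3 kcal/mol (the isopropyl member) and +11.4 kcal/mol (the 4-pyridyl member); the gap between the two, counted as the 4-pyridyl member's barrier less the isopropyl member's, changes from -4.5 kcal/mol to -3.4 kcal/mol, by 1.1 kcal/mol.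

Across 196 counted pairs of 103 reactions in this class, a barrier's move has a median size of 10.5 kcal/mol, a gap's move one of 1.1 kcal/mol, and eight of ten gaps move by no more than 2.6 kcal/mol; taken over the 110 pairs whose gap is called at B3LYP-D3(BJ)/def2-SVP: the same order at ωB97M-V/def2-TZVP in 96, the other order in none, too close to call in 14; this pair is one of those counted.

Where a further pair of the class comes in, the gap at B3LYP-D3(BJ)/def2-SVP stands for the gap at ωB97M-V/def2-TZVP, give or take 2.6 kcal/mol in eight cases of ten; the barriers themselves move at least twice as far: 10.5 kcal/mol in the median against 1.1 kcal/mol; none of these numbers says how accurate either level is.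

For this pair the gap's move is 1.1 kcal/mol: within the 2.6 kcal/mol that covers eight cases of ten; the pair's order holds: the 4-pyridyl member has the lower barrier at B3LYP-D3(BJ)/def2-SVP and at ωB97M-V/def2-TZVP.

How often such an estimate holds was counted on some computed cases of the class; for further cases it may hold less often.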